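Bonds to make and break, by the labels in the drawing: `CC(C)Oc1cc[c:7]([N:8]=[N+:9]=[N-:2])[n:4]c1>>CC(C)Oc1cc[c:7]2[n:8][n:9][n:2][n:4]2c1`. As drawn, from left to right, this step is an azide-tetrazole ring closure.

N4-N2 is the one new bond, and no bond breaks outright. Further bonds change order: in the Kekulé form, C7-N8 becomes double, while N8-N9 and C7-N4 become single. Now the reactant. It is a pyridine ring with N4 as the ring nitrogen. C7 is a ring carbon directly next to N4, and it carries the azide chain through N8. Along that chain N8 is joined to the central N9, and N9 to the terminal N2. Both links of the chain are drawn as double bonds, with the formal plus charge on N9 and the formal minus charge on N2. N4 carries nothing outside the ring: its two bonds go to C7 and to a ring carbon that bears hydrogen. The other ring neighbour of C7 also bears hydrogen. The one substituent on the ring is an isopropoxy group, attached through its oxygen to the ring carbon opposite C7. One hydrogen-bearing ring carbon separates that position from N4. N8, N9 and N2 bear no substituent. The azide chain hangs on C7 and N4 is bonded to C7, so a bond from N2 to N4 closes a ring through C7.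

In the product, N4-N2 closes a five-membered tetrazole ring of C7, N8, N9, N2 and N4, fused to the six-membered ring along the shared atoms C7 and N4. C7-N8 gains double-bond character. N4 now bears three bonds, and the drawn product has no formal charges.

Counted from the reactant at its lowest located minimum: electronic energies, gas phase, geometries from B3LYP-D3(BJ)/def2-SVP throughout. The barrier of this step: 20.8 kcal/mol at B3LYP-D3(BJ)/def2-SVP; 20.1 kcal/mol at ωB97M-V/def2-TZVP; the move, -0.7 kcal/mol. Over 355 steps of the class, computed alike, that change has a median of -0.4 kcal/mol; its middle eight tenths run from -1.0 kcal/mol to +0.8 kcal/mol: this step lies inside that span. A small median move, -0.4 kcal/mol: on a next step of this class computed alike allow for 1.2 kcal/mol around the barrier at B3LYP-D3(BJ)/def2-SVP with the median added: so near the sum came to the barrier at ωB97M-V/def2-TZVP in eight of ten or more of these steps. Tried on this step: 20.4 kcal/mol expected, 20.1 kcal/mol found at ωB97M-V/def2-TZVP: off by 0.3 kcal/mol, inside the allowance.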